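Notes to self on what "the barrier" means for one saddle point.

Start with the structures: `CC[C:4]#[N+:6][CH2-:8].CCN(C)[C:3]#[N:1]>>CCN(C)[C:3]1=[N:1][CH2:8][N:6]=[C:4]1CC`. In `[CH2-:8][N+:6]#[C:4]CC` an ethyl group sits on C4, N6 carries the formal plus charge, and C8 is a methylene end with the formal minus charge. In `CCN(C)[C:3]#[N:1]` the cyano carbon C3 bears a nitrogen with a methyl and an ethyl group on it, and N1 is the bare end of the cyano group. C4-C3 and C8-N1 are the two new bonds. The product `CCC1=NCN=C1N(C)CC` has a five-membered ring.

The step drawn here, read from left to right, is a 1,3-dipolar cycloaddition of a nitrile ylide to a nitrile.

What I want to pin down: how high is this step, which kind of energy goes with that height, and where does the count begin? One saddle point, several correct numbers, and I need to keep them apart.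

Unless something else is named, an energy here is an electronic energy at ωB97M-V/def2-TZVP on geometries from B3LYP-D3(BJ)/def2-SVP in the gas phase, and a barrier is counted from the separated molecules. The calculation gives this step a 7.5 kcal/mol barrier in electronic energy above the separated molecules at ωB97M-V/def2-TZVP//B3LYP-D3(BJ)/def2-SVP in the gas phase.

Now the kinds of energy, one at a time. Zero-point energy is the next term, and with it the step has an 8.9 kcal/mol barrier in electronic energy with zero-point energy above the separated molecules at ωB97M-V/def2-TZVP//B3LYP-D3(BJ)/def2-SVP in the gas phase.

The enthalpy of activation is the enthalpy difference between the transition state and the starting molecules, thermal motion included.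

For this step that means an 8.3 kcal/mol barrier in enthalpy above the separated molecules at ωB97M-V/def2-TZVP//B3LYP-D3(BJ)/def2-SVP in the gas phase. How does that compare with the bare electronic number? Going from electronic energy to enthalpy at B3LYP-D3(BJ)/def2-SVP in the gas phase moves the barrier, counted from the separated molecules, by 0.8 kcal/mol, which counts as about the same.

Then free energy, where the step stands at a 21.3 kcal/mol barrier in free energy (harmonic, 1 atm) above the separated molecules at ωB97M-V/def2-TZVP//B3LYP-D3(BJ)/def2-SVP in the gas phase. And how large is that shift? Going from electronic energy to free energy (harmonic, 1 atm) at B3LYP-D3(BJ)/def2-SVP in the gas phase raises the barrier, counted from the separated molecules, by 13.8 kcal/mol.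

What about the low modes? Their treatment after Grimme gives a 22.1 kcal/mol barrier in free energy (low modes after Grimme, 1 atm) above the separated molecules at ωB97M-V/def2-TZVP//B3LYP-D3(BJ)/def2-SVP in the gas phase.

The standard state is the last thing to change. With it the harmonic treatment comes to a 19.4 kcal/mol barrier in free energy (harmonic, 1 M) above the separated molecules at ωB97M-V/def2-TZVP//B3LYP-D3(BJ)/def2-SVP in the gas phase. The low-mode treatment comes to a 20.2 kcal/mol barrier in free energy (low modes after Grimme, 1 M) above the separated molecules at ωB97M-V/def2-TZVP//B3LYP-D3(BJ)/def2-SVP in the gas phase.

All of those count from the separated molecules. The two partners also form a complex, and that is a starting point of its own. Counted from there, the step has a 13.1 kcal/mol barrier in electronic energy above the complex of the two partners at ωB97M-V/def2-TZVP//B3LYP-D3(BJ)/def2-SVP in the gas phase. The same start in free energy gives a 16.6 kcal/mol barrier in free energy (harmonic, 1 atm) above the complex of the two partners at ωB97M-V/def2-TZVP//B3LYP-D3(BJ)/def2-SVP in the gas phase.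

How far apart do the two zeros lie? Counted from the complex of the two partners the barrier in electronic energy at B3LYP-D3(BJ)/def2-SVP in the gas phase is 7.7 kcal/mol higher than counted from the separated molecules. The depth of the complex is no sharp number here: in a double-zeta basis close partners borrow each other's basis functions, and that lowers both the complex and the transition state by a few kcal/mol against the separated molecules.

Where does the step lead? The path has a reaction energy of -66.4 kcal/mol in electronic energy between the minima at the two ends of the path at ωB97M-V/def2-TZVP//B3LYP-D3(BJ)/def2-SVP in the gas phase. The path also has a reaction energy of -61.0 kcal/mol in electronic energy between the minima at the two ends of the path at B3LYP-D3(BJ)/def2-SVP in the gas phase.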